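Seeing `Clc1ccc(-n2[c:8](ncc2-c2ccc(cc2)F)[Cl:7])cc1.C[S-:1]>>c1(-n2c(-c3ccc(F)cc3)cn[c:8]2[S:1]C)ccc(Cl)cc1.[Cl-:7]`, the forecaster reasoned that C8 would be the most electrophilic ring position. It argued that the pyridine-like nitrogen could accept negative charge and that both neighbouring nitrogens would withdraw inductively. The forecaster thought the imidazole ring electron-rich even so, with the second nitrogen donating its lone pair into the pi system. It concluded that this substrate would be much less activated than a nitro-substituted arene or a diazine. The forecaster judged the help from the aryl groups to be modest. It reasoned that the chlorophenyl group on nitrogen would withdraw only slightly and would sit twisted out of the ring plane, which would weaken conjugation. In the gas phase the charge of the reactants should be concentrated on the thiolate, and delocalising it into so poor an acceptor should cost a fair amount. Thiolate was thought to be soft and polarisable but not strongly basic. The forecaster inferred its barrier from these points. The forecaster pictured both changing bonds as partial at the transition state. It expected the carbon-chlorine bond to be stretched from its length in the reactant. It expected the carbon-sulfur bond to be somewhat longer than its final length in the product.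

The step is an attack by an anion at an aromatic carbon that carries a halogen. C8-S1 forms and C8-Cl7 breaks in the same step. The coordinates and energies stem from the neural network potential OrbMol v2. Counting starts at the complex of both partners, in gas-phase free energy (298 K, 1 atm, low modes after Grimme). The calculation finds a 14.7 kcal/mol barrier, and the blind guess of 21.0 kcal/mol for the barrier turned out 6.3 kcal/mol too high. The step as a whole has a -34.1 kcal/mol reaction energy between the path's two minima, with the products still together as one complex. The barrier counts from a single conformer and arrangement of the partners, and a lower one may exist.

Now the geometry and bonding of the saddle point. GFN2-xTB supplied charges and Wiberg bond orders. The two changing bonds show C8-S1 with a bond order of 0.42 in the transition structure and C8-Cl7 with a bond order of 0.90. The forming bond appears with a C8-S1 separation of 1.75 Å at the end of the path. Opposite that stands C8-S1 measuring 2.31 Å at the saddle point, and the forecast of 2.15 Å for C8-S1 came out 0.16 Å too short. The breaking bond is next, with C8-Cl7 at 1.71 Å in the path's first minimum. Its counterpart is C8-Cl7 measuring 1.78 Å at the transition state. The guess of 2.10 Å for C8-Cl7 turned out 0.32 Å too long. The potential mimics ωB97M-V/def2-TZVPD. The energy of the saddle point was lowered by three tenths of a kcal/mol, a shift fitted to DFT on steps of this kind.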